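From `[CH:1]#[N+:2][NH-:9].CCOC(=O)[C:8]#[CH:7]>>CCOC(=O)[c:8]1[cH:1][n:2][nH:9][cH:7]1`, the bonds to be made are C1-C8 and N9-C7, and none of the bonds drawn on the left is lost altogether. The step drawn here, read from left to right, is a 1,3-dipolar cycloaddition of a nitrile imine to an alkyne. The nitrile imine `[CH:1]#[N+:2][NH-:9]` is a chain of three heavy atoms, C1, N2 and N9. C1 carries one hydrogen and is joined to N2 by a triple bond; N2 bears the formal positive charge, and N9 carries one hydrogen and the formal negative charge. The alkyne `[CH:7]#[C:8]C(=O)OCC` is the ethyl ester of propiolic acid: C7 at the end of its triple bond C8-C7 carries one hydrogen, and C8 carries the ester group. Each new bond joins an end of the nitrile imine to an end of the alkyne: C1 and N9 are the termini of the one partner, C8 and C7 those of the other. The product `CCOC(=O)[c:8]1[cH:1][n:2][nH:9][cH:7]1` is a neutral pyrazole whose ring runs C1, N2, N9, C7, C8, with the ester group on C8. C1-N2 and C8-C7, triple bonds on the left, are ring bonds on the right, each a double bond in one drawing of the ring, and the formal charges on N2 and N9 are gone. The class is one in which two molecules become one; both reaction energies are differences between the separate, relaxed molecules of the two sides, product side less reactant side; a single level serves throughout, B3LYP-D3(BJ)/def2-SVP in the gas phase, for geometries and harmonic frequencies too; each species counts as an ideal gas at 1 atm, 298.15 K. This step's reaction energy: -118.5 kcal/mol in electronic energy, -98.7 kcal/mol in free energy; the correction is +19.8 kcal/mol. By itself the entropy term is +14.3 kcal/mol: of two molecules' translation and rotation only one molecule's is left in the product; zero-point energy and thermal enthalpy make up the other +5.5 kcal/mol of the correction. Over all 22,021 computed steps in which two molecules become one, whatever their class, none larger than 28 non-hydrogen atoms, +18.1 kcal/mol is the median correction, and from +16.1 kcal/mol to +19.7 kcal/mol lie four in five; a step of an unknown class can go by this: add 18.1 kcal/mol to its electronic reaction energy, give or take 2.0 kcal/mol. The margin is too narrow for some kinds of joining, though, whose correction is only about 15 kcal/mol. Counting this class alone, 384 steps give a median correction of +20.0 kcal/mol, four in five between +18.5 kcal/mol and +21.5 kcal/mol; the step told here stands inside that range. The finer rule puts the reaction energy in free energy of a further step of the class at its electronic reaction energy plus 20.0 kcal/mol, margin 1.5 kcal/mol, as far as that range reaches from the median; a margin here is on the correction alone, not on the reaction energy's own accuracy. Here the rule by the count of molecules yields -100.4 kcal/mol and the calculation -98.7 kcal/mol: a gap of 1.7 kcal/mol, inside that rule's margin of 2.0 kcal/mol. Worked with the class's median, -118.5 kcal/mol plus 20.0 kcal/mol comes to -98.5 kcal/mol, 0.2 kcal/mol from the computed -98.7 kcal/mol, inside the class's margin of 1.5 kcal/mol; the nearer estimate is the class's.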